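Notes to self, the step as drawn: `C[C:2]#[C:4]C.CC(C)[S:5][OH:9]>>CC(C)[S@@:5](/[C:4](C)=[CH:2]/C)=[O:9]`. Groups at the reacting atoms: a methyl group on C2, a methyl group on C4, and an isopropyl group on S5.

As drawn, from left to right, this step is a syn addition of a sulfenic acid to an alkyne over five centres, giving the vinyl sulfoxide.

The left side has two molecules: the alkyne `C[C:2]#[C:4]C`, with C2 and C4 joined by a triple bond, and the sulfenic acid `CC(C)[S:5][OH:9]`, with H9 on O9 and O9 on S5. The right side has one molecule, the vinyl sulfoxide `C/[CH:2]=[C:4](\C)[S@@:5](=[O:9])C(C)C`. New on the right are C2-H9 and C4-S5, and O9-H9 is gone. C2-C4 is drawn as a double bond on the right. The sulfur-oxygen bond, single on the left, is also drawn double there, and O9 carries no hydrogen. Across C2-C4, S5 and H9 are drawn cis to each other. S5 is a drawn stereocentre in the product.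

A single level serves throughout, B3LYP-D3(BJ)/def2-SVP in the gas phase, for geometries and harmonic frequencies too; throughout this class two molecules become one; a reaction energy here is the product side's energy less the reactant side's, taken between the separate, relaxed molecules of the two sides. In electronic energy the reaction energy is -24.1 kcal/mol, with zero-point energy -21.4 kcal/mol: this step's correction comes to +2.7 kcal/mol. The correction is a change in zero-point energy, the energy that every vibration keeps even at absolute zero: two molecules end as one, so free motion has turned into further vibrations, and the product side holds more zero-point energy. Taking every class together, over 22,029 computed steps in which two molecules become one, none larger than 28 non-hydrogen atoms, the middle one of the corrections is +4.5 kcal/mol; four in five stay between +3.4 kcal/mol and +5.6 kcal/mol; a step of an unknown class can go by this: add 4.5 kcal/mol to its electronic reaction energy, give or take 1.1 kcal/mol. That margin comes from the classes counted, most of them cycloadditions, and holds less often outside them. Within the class, over 289 counted steps, the correction has its median at +2.9 kcal/mol; +2.7 kcal/mol to +3.1 kcal/mol holds four of five; this step's own correction lies at the lower end of that range. The class's rule gives a further step's reaction energy with zero-point energy as its electronic reaction energy plus 2.9 kcal/mol, give or take 0.2 kcal/mol, that range's farthest reach from its median; neither margin says how accurate a reaction energy is at this level: each measures the spread of the correction. Here the rule by the count of molecules yields -19.6 kcal/mol and the calculation -21.4 kcal/mol: a gap of 1.8 kcal/mol, outside that rule's margin of 1.1 kcal/mol. The class's rule on this step: -24.1 kcal/mol plus 2.9 kcal/mol gives -21.2 kcal/mol, 0.2 kcal/mol from the computed -21.4 kcal/mol, inside the class's margin of 0.2 kcal/mol; of the two the class's rule lands nearer.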